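`C[C:1]1=[CH:5][S:8][C@H:7]1C1OCCO1`

What does exchanging the dioxolane group on C7 for a 3-pyridyl group do to the opening of the sulfur ring, with `C[C:1]1=[CH:5][S:8][C@H:7]1C1OCCO1` set beside `CC1=CS[C@H]1c1cccnc1`?

Both reactants contain a ring of four atoms, three carbons and one sulfur. In the labelled ring, C1 bears a methyl group and is double-bonded to C5, C5 carries a hydrogen, and S8 joins C5 to C7. C7 holds a hydrogen and the group that varies. The varied group therefore sits directly on a reacting atom, the carbon that loses its bond to S8. In the 3-pyridyl member, C7 is bonded directly to a six-membered ring with one nitrogen. In the other member, C7 is bonded to the ring carbon between the two oxygens of a dioxolane ring. For the 3-pyridyl member the step is `C[C:1]1=[CH:5][S:8][C@H:7]1c1cccnc1>>C/[C:1]([CH:5]=[S:8])=[CH:7]\c1cccnc1`. S8-C7 breaks, S8-C5 rises to a double bond, C1-C7 rises to a double bond, and C5-C1 drops to a single bond.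

The forecaster reasoned that C7 would flatten as its bond to S8 lengthened. The forecaster argued that an aryl pi system bonded directly to C7 would stabilise that partly opened centre by delocalisation. The forecaster judged that the ring nitrogen would temper this donation slightly. The forecaster thought that the saturated carbon of the dioxolane ring would offer C7 no pi system at all. The forecaster concluded that the 3-pyridyl member should have the lower barrier by a gap of a stated size.

Unless something else is named, an energy here is an electronic energy at ωB97M-V/def2-TZVP on geometries from B3LYP-D3(BJ)/def2-SVP in the gas phase, and a barrier is counted from the reactant at its lowest located minimum. The blind forecast that the 3-pyridyl member would have the lower barrier holds: the barrier in electronic energy above the reactant at its lowest located minimum at ωB97M-V/def2-TZVP//B3LYP-D3(BJ)/def2-SVP in the gas phase for the 3-pyridyl member, 26.5 kcal/mol, is lower than that for the 1,3-dioxolan-2-yl member, 31.0 kcal/mol. On the width of the gap, the blind forecast of 3.0 kcal/mol for the gap by which the 3-pyridyl member would lie below the other, both barriers taken in electronic energy above the reactant at its lowest located minimum at ωB97M-V/def2-TZVP//B3LYP-D3(BJ)/def2-SVP in the gas phase, came out 1.5 kcal/mol too small, which counts as a hit. Read from one member to the other, the barrier in electronic energy above the reactant at its lowest located minimum at ωB97M-V/def2-TZVP//B3LYP-D3(BJ)/def2-SVP in the gas phase of the 1,3-dioxolan-2-yl member lies 4.5 kcal/mol above that of the 3-pyridyl member.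

The next place to look is the transition state of each member, starting with the atoms of the breaking bond. By bond order is meant the Wiberg bond order in the IAO basis, by charge the IAO charge, at B3LYP-D3(BJ)/def2-SVP. The transition state is central in both members. At S8 and C7, the two ends of the bond that breaks, the two members are about the same in the charge on S8 and the charge on C7, all at the transition state.

The step ends in an open-chain product, with a carbon-sulfur double bond at C5 and the varied group still on C7. For these two end points, the reaction energy in electronic energy between the separate, relaxed molecules of the two sides at ωB97M-V/def2-TZVP//B3LYP-D3(BJ)/def2-SVP in the gas phase for the 3-pyridyl member, -2.6 kcal/mol, is lower than that for the 1,3-dioxolan-2-yl member, 1.2 kcal/mol. A second pair of barriers closes the answer: the barrier in electronic energy above the reactant at its lowest located minimum at B3LYP-D3(BJ)/def2-SVP in the gas phase for the 1,3-dioxolan-2-yl member, 24.5 kcal/mol, is higher than that for the 3-pyridyl member, 19.2 kcal/mol.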